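A single nitrile oxide, `[O-:3][N+:2]#[C:4]c1ccccc1F`, meets two terminal alkynes. Its carbon C4 bears an ortho-fluorophenyl ring, and its oxygen O3 stands at the other end of the C4-N2-O3 chain. The alkyne `[CH:6]#[C:9]COC` carries a methoxymethyl group on C9, and the alkyne `[CH:6]#[C:9]C(F)(F)F` carries a trifluoromethyl group on that same atom. In both alkynes the other triple-bonded carbon, C6, bears a hydrogen. The reaction as drawn for the methoxymethyl member is `Fc1ccccc1[C:4]#[N+:2][O-:3].COC[C:9]#[CH:6]>>COC[c:9]1[c:4](-c2ccccc2F)[n:2][o:3][cH:6]1`. Two bonds form, C4-C9 and O3-C6, and a ring of five atoms closes. The varied group sits directly on an atom that gains a bond.

What should such a group do? The forecaster reasoned that the filled orbital of the dipole would meet the empty orbital of the alkyne. The forecaster thought that a trifluoromethyl group on C9 would lower that empty orbital and strengthen the interaction. The methoxymethyl group was thought to act much like a plain alkyl group, and its alkyne would keep a high empty orbital. The forecaster judged that placing the trifluoromethyl group beside C4 would carry a small penalty at most. The forecaster concluded that the trifluoromethyl member would have the lower barrier; it guessed a size for the gap as well.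

What follows is electronic energy at ωB97M-V/def2-TZVP on geometries from B3LYP-D3(BJ)/def2-SVP in the gas phase, with each barrier counted from the separated molecules, wherever nothing else is named. On the order of the two members: the blind forecast that the trifluoromethyl member would have the lower barrier holds: the barrier in electronic energy above the separated molecules at ωB97M-V/def2-TZVP//B3LYP-D3(BJ)/def2-SVP in the gas phase for the trifluoromethyl member, 10.5 kcal/mol, is lower than that for the methoxymethyl member, 13.4 kcal/mol. The blind forecast of 3.0 kcal/mol for the gap by which the trifluoromethyl member would lie below the other, both barriers taken in electronic energy above the separated molecules at ωB97M-V/def2-TZVP//B3LYP-D3(BJ)/def2-SVP in the gas phase, came out 0.1 kcal/mol too large, which counts as a hit.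

How do the two barriers stand, read from one member to the other? In the calculation, the barrier in electronic energy above the separated molecules at ωB97M-V/def2-TZVP//B3LYP-D3(BJ)/def2-SVP in the gas phase of the methoxymethyl member lies 2.9 kcal/mol above that of the trifluoromethyl member.

What does each transition state look like? Charges are IAO charges and bond orders are Wiberg bond orders in the IAO basis, at B3LYP-D3(BJ)/def2-SVP. The ring of reacting atoms has five members in both. The transition state is early in both members. The varied group stands on C9, one end of the new bond C4-C9, and its partner bond is O3-C6. How evenly do these two bonds come on? At the transition state of the methoxymethyl member, C4-C9 and O3-C6 are about equally far along, and at the transition state of the trifluoromethyl member, O3-C6 and C4-C9 are about equally far along. For the new bonds and the dipole atoms, the two members are about the same in the C4-C9 distance, the O3-C6 distance, the charge on C4 and the charge on O3, all at the transition state.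

Where does each step end? The products are `COCc1conc1-c1ccccc1F` and `Fc1ccccc1-c1nocc1C(F)(F)F`, and the reaction energy in electronic energy between the separate, relaxed molecules of the two sides at ωB97M-V/def2-TZVP//B3LYP-D3(BJ)/def2-SVP in the gas phase for the trifluoromethyl member, -88.2 kcal/mol, is lower than that for the methoxymethyl member, -84.8 kcal/mol.

That leaves the two alkyne carbons, C9 and C6, at the transition state. At C9, the charge on C9 at the transition state of the trifluoromethyl member, -0.15 e, is more negative than that at the transition state of the methoxymethyl member, -0.09 e. At C6, the charge on C6 at the transition state of the methoxymethyl member, -0.17 e, is more negative than that at the transition state of the trifluoromethyl member, -0.11 e.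

Does the charge on C6 at the transition state go along with the barrier in this pair?

In this pair the lower barrier in electronic energy above the separated molecules at ωB97M-V/def2-TZVP//B3LYP-D3(BJ)/def2-SVP in the gas phase goes with the less negative charge on C6 at the transition state.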